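Which bonds change in the step `[H]/[N:2]=[N+:3](\N[O-:4])[CH3:1]>>[H]/[N:2]=[N:3]\N[O:4][CH3:1]`, and what does its barrier come to in two kinds of calculation? The bonds that change in this step: a carbon-oxygen bond forms and a carbon-nitrogen bond breaks; the members of its class, steps that start from one molecule, drawn from a public data set and recomputed here, share this pattern. In the steps of one class the same bonds change and the same ones share an atom; the members have at most 10 non-hydrogen atoms. C1-O4 is the bond to be made and C1-N3 the bond to be broken, and both belong to C1, the carbon of a methyl group with three hydrogens. The reactant is a neutral open chain of five non-hydrogen atoms: C1, N2, N3, O4 and one unlabelled nitrogen. N2 bears one hydrogen and is double-bonded to N3. N3 carries the formal positive charge and has three neighbours: N2, C1 and the unlabelled nitrogen. That nitrogen bears one hydrogen and links N3 to O4. O4 is terminal and carries the formal negative charge. C1 and O4 are joined through two atoms, N3 and the unlabelled nitrogen, and the reaction has one molecule on each side, the two being isomers. In the product, the new bond C1-O4 makes O4 the oxygen of a methoxy group attached to the unlabelled nitrogen, N3 bears two nitrogen neighbours, and neither atom carries a formal charge. Electronic energies in the gas phase, barriers from the minimum at the reactant end of the path; both levels on geometries from B3LYP-D3(BJ)/def2-SVP. From M06-2X/def2-TZVP to ωB97M-V/def2-TZVP this step's barrier goes from 56.5 kcal/mol to 53.5 kcal/mol: by -3.0 kcal/mol. In its class, 145 steps computed alike, the same change comes to -2.1 kcal/mol in the median and to between -3.2 kcal/mol and +0.1 kcal/mol in eight of ten: this step lies inside that span. The class's median move, -2.1 kcal/mol, is smaller than the allowance, so it is the allowance that counts; the barrier at ωB97M-V/def2-TZVP of a next step computed alike is estimated by its barrier at M06-2X/def2-TZVP with the class's median added, give or take 2.2 kcal/mol: eight of ten or more of the counted steps lay inside. This step's own barriers, 56.5 kcal/mol at M06-2X/def2-TZVP and 53.5 kcal/mol at ωB97M-V/def2-TZVP, differ by 3.0 kcal/mol; once the median is added the distance is 0.9 kcal/mol (the sum: 54.4 kcal/mol): within the allowance. This step is itself among the 145 steps counted.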